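Note to self: read the drawing before touching any number. The methyl member as drawn: `C/[N+:2]([CH2-:7])=[CH:4]/c1ccccc1.C[C:1]#[CH:5]>>C[N:2]1[CH2:7][C:1](C)=[CH:5][C@H:4]1c1ccccc1`. In `[CH2-:7]/[N+:2](C)=[CH:4]\c1ccccc1` N2 carries a methyl group and C4 carries a phenyl ring, while C7 is a bare methylene end. Formal charges sit on N2 (plus) and C7 (minus). In the alkyne `[CH:5]#[C:1]C` C5 carries hydrogen and C1 carries the methyl group. Two bonds form, C4-C5 and C7-C1, and a five-membered ring closes. The triple bond C5-C1 is drawn double in the product, and C4-N2, drawn double in the reactant, is drawn single there.

The one change: the bromo member has bromine on C1 in place of the methyl group, as in `[CH:5]#[C:1]Br`. The varied group therefore sits directly on a carbon of the forming C7-C1 bond, and C5 is its neighbour.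

What does that swap do to the barrier? The forecaster expected the methyl group to raise the empty orbital of the alkyne and widen its gap to the occupied orbital of the ylide. The forecaster reasoned that bromine would lower that empty orbital and narrow the gap. It expected a stronger polarisation of the triple bond as well, with C5 a better match for the nucleophilic C4. The forecaster concluded that the bromo member would have the lower barrier and guessed a size for the gap.

Energies are given in electronic energy at ωB97M-V/def2-TZVP//B3LYP-D3(BJ)/def2-SVP in the gas phase and a barrier is counted from the separated molecules, unless something else is named. The blind forecast that the bromo member would have the lower barrier holds: the barrier in electronic energy above the separated molecules at ωB97M-V/def2-TZVP//B3LYP-D3(BJ)/def2-SVP in the gas phase for the methyl member, 3.8 kcal/mol, is higher than that for the bromo member, 0.3 kcal/mol. As for the size of the gap, the blind forecast of 3.0 kcal/mol for the gap by which the bromo member would lie below the other, both barriers taken in electronic energy above the separated molecules at ωB97M-V/def2-TZVP//B3LYP-D3(BJ)/def2-SVP in the gas phase, came out 0.5 kcal/mol too small, which counts as a hit. The barrier in electronic energy above the separated molecules at ωB97M-V/def2-TZVP//B3LYP-D3(BJ)/def2-SVP in the gas phase of the methyl member lies 3.5 kcal/mol above that of the bromo member.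

Now the two saddle points, one forming bond at a time, beginning with the bond on the changed carbon. By bond order is meant the Wiberg bond order in the IAO basis, at B3LYP-D3(BJ)/def2-SVP. For C7-C1, C7-C1 at the transition state of the methyl member, 2.40 Å, is shorter than that bond at the transition state of the bromo member, 2.46 Å. In bond order, the share of its change in bond order that C7-C1 has made at the transition state of the bromo member, 19%, and that at the transition state of the methyl member, 23%, are about the same.

Next comes the bond at the unsubstituted alkyne carbon. C4-C5 at the transition state of the bromo member, 2.63 Å, is longer than that bond at the transition state of the methyl member, 2.46 Å. Its bond order tells this: the share of its change in bond order that C4-C5 has made at the transition state of the methyl member, 21%, is larger than that at the transition state of the bromo member, 14%.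

Now each member on its own. At the transition state of the bromo member, C7-C1 and C4-C5 are about equally far along, and C7-C1 and C4-C5 are about equally far along at the transition state of the methyl member. Placed along the path, the transition state is early in both members. Where the step ends, the reaction energy in electronic energy between the separate, relaxed molecules of the two sides at ωB97M-V/def2-TZVP//B3LYP-D3(BJ)/def2-SVP in the gas phase for the methyl member, -84.4 kcal/mol, is higher than that for the bromo member, -92.9 kcal/mol. One more pair of barriers for the record: the barrier in electronic energy above the separated molecules at B3LYP-D3(BJ)/def2-SVP in the gas phase for the methyl member, 2.2 kcal/mol, is higher than that for the bromo member, -1.7 kcal/mol.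

Which distance at the transition state goes with the barrier in this pair?

In this pair the lower barrier in electronic energy above the separated molecules at ωB97M-V/def2-TZVP//B3LYP-D3(BJ)/def2-SVP in the gas phase goes with the longer C7-C1 distance at the transition state.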